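The bonds to be made and broken can be read from the reaction as drawn, `CC(C)(C)[S:9][O:1][CH2:2][C:4]#[C:8]CC#N>>CC(C)(C)[S@:9](=[O:1])[C:8](CC#N)=[C:4]=[CH2:2]`: C8-S9 forms and C2-O1 breaks. In the reactant, S9 carries the tert-butyl group and is joined to O1, O1 to the methylene carbon C2, and C2 to C4, which is triply bonded to C8. The cyanomethyl group stands on C8 at the start and stays there. In the product, S9 is bonded to C8 and carries O1 as a double bond. C4-C2 rises to a double bond. C8-C4, drawn triple in the reactant, is drawn double in the product. As drawn, from left to right, this step is a [2,3]-sigmatropic rearrangement of a propargylic sulfenate to an allenyl sulfoxide.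

At the saddle point the reacting atoms form a ring of five atoms. That saddle point and the minima on both sides were optimised at B3LYP-D3(BJ)/def2-SVP, and every other level named here is a single point on those geometries. How high is the barrier of this step, and how far does the number differ from level to level? What reaction energy belongs to each level?

In what follows, the level is B3LYP-D3(BJ)/def2-SVP in the gas phase, the energies are given in electronic energy and a barrier is counted from the reactant at its lowest located minimum, unless something else is named. The shifts come first. The first single point keeps the basis set of the optimisation and changes the functional: from B3LYP-D3(BJ)/def2-SVP to PBE0-D3(BJ)/def2-SVP//B3LYP-D3(BJ)/def2-SVP the barrier, counted from the reactant at its lowest located minimum, moves by 0.8 kcal/mol: the two values count as about the same; both barriers are in electronic energy in the gas phase. The second keeps that functional and changes the basis set: from B3LYP-D3(BJ)/def2-SVP to PBE0-D3(BJ)/def2-TZVP//B3LYP-D3(BJ)/def2-SVP the barrier, counted from the reactant at its lowest located minimum, falls by 5.9 kcal/mol; both barriers are in electronic energy in the gas phase. The third puts another functional on that basis set: from B3LYP-D3(BJ)/def2-SVP to ωB97X-D/def2-TZVP//B3LYP-D3(BJ)/def2-SVP the barrier, counted from the reactant at its lowest located minimum, moves by 0.4 kcal/mol: the two values count as about the same; both barriers are in electronic energy in the gas phase. The fourth has a functional and a basis set of its own: from B3LYP-D3(BJ)/def2-SVP to M06-2X/6-31G(d)//B3LYP-D3(BJ)/def2-SVP the barrier, counted from the reactant at its lowest located minimum, rises by 5.1 kcal/mol; both barriers are in electronic energy in the gas phase.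

Now the barriers themselves, in the same sequence. The optimisation itself yields a 19.2 kcal/mol barrier above the reactant at its lowest located minimum, in electronic energy at B3LYP-D3(BJ)/def2-SVP in the gas phase. The first single point gives an 18.4 kcal/mol barrier above the reactant at its lowest located minimum, in electronic energy at PBE0-D3(BJ)/def2-SVP//B3LYP-D3(BJ)/def2-SVP in the gas phase. With the second, the calculation arrives at a 13.3 kcal/mol barrier above the reactant at its lowest located minimum, in electronic energy at PBE0-D3(BJ)/def2-TZVP//B3LYP-D3(BJ)/def2-SVP in the gas phase. The third single point has an 18.8 kcal/mol barrier above the reactant at its lowest located minimum, in electronic energy at ωB97X-D/def2-TZVP//B3LYP-D3(BJ)/def2-SVP in the gas phase. The series closes with a 24.3 kcal/mol barrier above the reactant at its lowest located minimum, in electronic energy at M06-2X/6-31G(d)//B3LYP-D3(BJ)/def2-SVP in the gas phase.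

What remains is the balance between the two ends of the path, the propargylic sulfenate and the allenyl sulfoxide. The optimisation itself yields a reaction energy of -0.2 kcal/mol between the reactant and the product, each at its lowest located minimum, in electronic energy at B3LYP-D3(BJ)/def2-SVP in the gas phase. The first single point gives a reaction energy of -1.4 kcal/mol between the reactant and the product, each at its lowest located minimum, in electronic energy at PBE0-D3(BJ)/def2-SVP//B3LYP-D3(BJ)/def2-SVP in the gas phase. With the second, the calculation arrives at a reaction energy of -11.3 kcal/mol between the reactant and the product, each at its lowest located minimum, in electronic energy at PBE0-D3(BJ)/def2-TZVP//B3LYP-D3(BJ)/def2-SVP in the gas phase. The third single point has a reaction energy of -7.9 kcal/mol between the reactant and the product, each at its lowest located minimum, in electronic energy at ωB97X-D/def2-TZVP//B3LYP-D3(BJ)/def2-SVP in the gas phase. The series closes with a reaction energy of 3.8 kcal/mol between the reactant and the product, each at its lowest located minimum, in electronic energy at M06-2X/6-31G(d)//B3LYP-D3(BJ)/def2-SVP in the gas phase.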